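In the drawing `FC(F)[C:3](/[CH:10]=[CH:11]\[CH:1]=[CH:7]/[CH:5]=[CH2:2])=[CH2:4]>>FC(F)/[C:3]1=[CH:10]/[CH:11]=[CH:1]\[CH:7]=[CH:5]/[CH2:2][CH2:4]1`, the difluoromethyl group sits on C3, right beside the methylene end C4, while the other methylene end, C2, is bonded to C5 and bears hydrogens alone. The step drawn here, read from left to right, is an 8 pi electrocyclic ring closure of an octatetraene. The barrier is counted from the lowest conformer of the tetraene; the reactant end of the computed path is a coiled form of the chain that lies above that conformer, so a height counted from that end is smaller and is not the barrier of the reaction.

One new bond is drawn, C2-C4. The product is an eight-membered ring. Each of C3-C4, C2-C5, C7-C1 and C11-C10 drops to a single bond; each of C5-C7, C1-C11 and C10-C3 rises to a double bond. The drawing fixes these changes at the two ends of the step and says nothing about the structure between them. To follow them, the bond orders are of Wiberg's kind, in the IAO basis and the charges are IAO charges, at B3LYP-D3(BJ)/def2-SVP. Several questions stay open. How far apart are the two methylene ends at the saddle point, and how much of the new bond exists there? How far has the pattern of double and single bonds along the chain shifted? Does the substituted end differ in charge from the other end as they meet?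

At the transition state, the calculation places C2-C4 at 2.33 Å at the transition state, to be set beside C2-C4 at 1.53 Å at the product end of the path. The new bond carries a C2-C4 bond order of 0.29 at the transition state, and C2-C4 has covered 25% of the way to its product bond order. On this measure of position, the saddle point is early.

Along the chain, the bonds drawn single in the reactant show a C5-C7 bond order of 1.32 at the transition state, a C1-C11 bond order of 1.32 and a C10-C3 bond order of 1.28. The two inner bonds drawn double show a C7-C1 bond order of 1.52 and a C11-C10 bond order of 1.53. The two terminal double bonds show a C2-C5 bond order of 1.56 and a C3-C4 bond order of 1.53.

For the charges, the unsubstituted end C2 has a charge of -0.25 e on C2 at the reactant end of the path and a charge of -0.24 e on C2 at the transition state. The end beside the difluoromethyl group, C4, has a charge of -0.25 e on C4 at the reactant end of the path and a charge of -0.24 e on C4 at the transition state.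

How high is the climb to this structure, and where does the step end? For the energies, unless something else is named, an energy here is an electronic energy at ωB97M-V/def2-TZVP on geometries from B3LYP-D3(BJ)/def2-SVP in the gas phase and a barrier is counted from the reactant at its lowest located minimum. The climb comes out as a barrier of 12.0 kcal/mol above the reactant at its lowest located minimum, in electronic energy at ωB97M-V/def2-TZVP//B3LYP-D3(BJ)/def2-SVP in the gas phase. The ring closure ends at a reaction energy of -19.3 kcal/mol between the reactant and the product, each at its lowest located minimum, in electronic energy at ωB97M-V/def2-TZVP//B3LYP-D3(BJ)/def2-SVP in the gas phase.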